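Handed `CC(=O)[N-:6]/[N+:4](C)=[N:8]/C` and `Br[C:9]#[CH:7]`, which terminal nitrogen bonds to which alkyne carbon?

Begin with what is drawn. The three nitrogens form a chain: N6, N4, N8. N6 carries the acetyl group and a formal negative charge. N4 carries a methyl group and a formal positive charge. N8 carries the other methyl group and is joined to N4 by a double bond. The alkyne has two distinct ends: C9 carries the bromine and C7 carries the hydrogen. Each end of the chain can meet either alkyne carbon, and that is the fork.

Path 1 is drawn as `CC(=O)[N-:6]/[N+:4](C)=[N:8]/C.Br[C:9]#[CH:7]>>CC(=O)[N:6]1[N:4](C)[N:8](C)[CH:7]=[C:9]1Br`. Two bonds form here, N8-C7 and N6-C9, and the bromine ends up on the ring carbon bonded to the nitrogen with the acetyl group. Path 2 is drawn as `CC(=O)[N-:6]/[N+:4](C)=[N:8]/C.Br[C:9]#[CH:7]>>CC(=O)[N:6]1[N:4](C)[N:8](C)[C:9](Br)=[CH:7]1`. Two bonds form here as well, N8-C9 and N6-C7, and the bromine ends up on the ring carbon bonded to N8. Swapping the alkyne ends moves the bromine and the hydrogen; the three nitrogens keep their groups.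

What do the two paths share? Each product is a five-membered ring of N6, N4, N8, C7 and C9. In each, N8-N4 drops to a single bond. C7-C9, drawn triple in the alkyne, is drawn double in the ring. The drawings settle which atoms join, and they stop there. What has to be known now? How do the two products compare in energy? How far has each path come at its transition state? How evenly do the new bonds form? How high is each barrier?

Those answers need a common footing. Unless something else is named, an energy here is an electronic energy at ωB97M-V/def2-TZVP on geometries from B3LYP-D3(BJ)/def2-SVP in the gas phase, and a barrier is counted from the separated molecules. Bond orders are Wiberg bond orders in the IAO basis and charges are IAO charges, at B3LYP-D3(BJ)/def2-SVP.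

Start at the far end of the fork, with the two rings. The reaction energy in electronic energy between the separate, relaxed molecules of the two sides at ωB97M-V/def2-TZVP//B3LYP-D3(BJ)/def2-SVP in the gas phase on path 1, -66.1 kcal/mol, and that on path 2, -66.5 kcal/mol, are about the same.

A sceptic next moves back to the transition states. Where on each path do they stand? The transition state is early in both paths.

What about the progress of the forming bonds, and the charge on the methyl-bearing terminal nitrogen? The two paths are about the same in the mean share of their change in bond order that the two forming bonds have made and the charge on N8, all at the transition state.

Attention can then go to what differs. Do the two new bonds keep equal pace on both paths? The synchronicity at the transition state of path 1, 0.84, is smaller than that at the transition state of path 2, 0.95.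

How is charge spread over the alkyne carbons as the ring closes? On path 1 the calculation has -0.20 e on C7 at the transition state of path 1 and -0.20 e on C9. On path 2 it has -0.20 e on C9 at the transition state of path 2 and -0.18 e on C7.

Only now comes the question of height. What does each path have as its barrier? Going from path 1 to path 2 raises the barrier in electronic energy above the separated molecules at ωB97M-V/def2-TZVP//B3LYP-D3(BJ)/def2-SVP in the gas phase by 1.1 kcal/mol, from 12.2 kcal/mol to 13.3 kcal/mol. Path 1 is favoured over path 2, of the paths computed.

A careful reader asks next how much of this hangs on the method. What do the energies from the geometry method itself give? The barrier in electronic energy above the separated molecules at B3LYP-D3(BJ)/def2-SVP in the gas phase on path 1, 6.6 kcal/mol, and that on path 2, 6.9 kcal/mol, are about the same.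

One atom remains to be examined: N6, the nitrogen with the acetyl group. The charge on N6 at the transition state of path 1, -0.29 e, is more negative than that at the transition state of path 2, -0.23 e.

Does the charge on N6 at the transition state go along with the barrier?

In this pair the lower barrier in electronic energy above the separated molecules at ωB97M-V/def2-TZVP//B3LYP-D3(BJ)/def2-SVP in the gas phase goes with the more negative charge on N6 at the transition state.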